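`C/[CH:2]=[CH:6]/[CH2:3][O:8]/[CH:7]=[CH:5]/C(F)(F)F>>C[C@H:2]([CH:6]=[CH2:3])[C@@H:5](C(F)(F)F)[CH:7]=[O:8]` Which has come furthest at the transition state, the breaking bond between the ether oxygen and the allylic methylene carbon, or the forming bond between the methyl-bearing alkene carbon and the trifluoromethyl-bearing alkene carbon? As drawn, the reactant is an allyl vinyl ether: a butenyl group on one side of the oxygen, a vinyl group with a trifluoromethyl end on the other. The product is an aldehyde with a terminal vinyl group. C5-C2 forms and O8-C3 breaks.

The Wiberg bond orders (IAO basis, at B3LYP-D3(BJ)/def2-SVP) of the bonds that change, each at the reactant end of the path, at the transition state and at the product end: C5-C2 0.00, 0.28, 0.94; O8-C3 0.92, 0.31, 0.00; C7-O8 1.13, 1.49, 1.94; C3-C6 1.03, 1.48, 1.98; C5-C7 1.76, 1.43, 0.96; C6-C2 1.91, 1.46, 1.01. In the calculation, of the bonds that form or break, O8-C3, which breaks, has come furthest at the transition state, 66% of its change in bond order, and C5-C2, which forms, least, 29%. O8-C3 is the single bond from the ether oxygen to the methylene carbon of the butenyl group, and C5-C2 joins the two alkene carbons that bear the trifluoromethyl group and the methyl group. Over the bonds that form or break (C5-C2 and O8-C3), and not over those that only change their order, the synchronicity at the transition state comes to 0.61; at 1 all of them would have gone through the same share of their change in bond order. At the saddle point the reacting atoms form a ring of six atoms in a boat shape. The transition state has a single imaginary frequency of 354i cm-1; of the stretching of the two forming and breaking bonds in that mode O8-C3 makes up the largest share, 62%.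

Atom by atom, the IAO charge, at B3LYP-D3(BJ)/def2-SVP, in e at the reactant end of the path, the transition state, the product end: C5 -0.31, -0.28, -0.20; C7 0.10, 0.18, 0.27; O8 -0.31, -0.42, -0.36; C3 -0.04, -0.12, -0.29; C6 -0.16, -0.17, -0.13; C2 -0.11, -0.02, -0.08. O8 is the ether oxygen of the reactant, set between the methylene carbon and the vinyl carbon, and it is the aldehyde oxygen of the product. The largest shift toward negative charge among the labelled atoms on the way to the transition state is O8's: 0.11 e. The Wiberg orders of an atom's own changing bonds, summed at the reactant end of the path, then at the transition state, then at the product end: O8 (O8-C3 and C7-O8): 2.05, 1.80, 1.94, with its lowest value at the transition state. For the passage through the boat-shaped ring that holds O8-C3 and C5-C2, the computed result is a 36.7 kcal/mol barrier in electronic energy above the reactant at its lowest located minimum at ωB97M-V/def2-TZVP//B3LYP-D3(BJ)/def2-SVP in the gas phase.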